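Read from the drawing `Fc1cc(F)cc(-c2cn[c:3]([N:1]=[N+:7]=[N-:8])[n:4]c2)c1>>Fc1cc(F)cc(-c2cn[c:3]3[n:1][n:7][n:8][n:4]3c2)c1`, C3 is the ring carbon that carries the azide chain, and N4 is one of the two ring nitrogens flanking it. The step drawn here, read from left to right, is an azide-tetrazole ring closure.

What is the reactant? `[N-:8]=[N+:7]=[N:1][c:3]1ncc(-c2cc(F)cc(F)c2)c[n:4]1` is a pyrimidine with two substituents. C3 lies between two ring nitrogens, N4 and an unlabelled one, and bears no hydrogen. The carbon across the ring from C3 carries a phenyl group with two fluorine atoms, both meta to the bond that joins the two rings. None of the bonds of that phenyl group changes in this step.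

How is the azide chain built? N1 is joined to C3 by a single bond and to N7 by a double bond. N7 is the central atom of the chain and has a formal positive charge. N8 is the terminal atom, double-bonded to N7, with a formal negative charge and no other neighbour.

Which bonds change? The new bond N4-N8 forms, joining the end of the chain to the ring nitrogen beside C3. No bond breaks. C3-N1 gains double-bond character. N7-N8 becomes a bond inside the new ring.

What is new in the product? `Fc1cc(F)cc(-c2cn[c:3]3[n:1][n:7][n:8][n:4]3c2)c1` has a five-membered ring of C3, N1, N7, N8 and N4, fused to the six-membered ring, and the two rings share C3 and N4. N4 now bears three ring neighbours, N8 among them, and the structure as drawn carries no formal charge.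

Gas phase, electronic energies, barriers from the reactant at its lowest located minimum; the geometries come from B3LYP-D3(BJ)/def2-SVP. The barrier of this step: 25.2 kcal/mol at B3LYP-D3(BJ)/def2-SVP; 24.3 kcal/mol at ωB97M-V/def2-TZVP; the move, -0.9 kcal/mol. The class's own record, 355 steps computed alike: a median move of -0.4 kcal/mol, eight of ten from -1.0 kcal/mol to +0.8 kcal/mol: this step lies inside that span. Between B3LYP-D3(BJ)/def2-SVP and ωB97M-V/def2-TZVP the class's median move is small, -0.4 kcal/mol: on a next step of this class computed alike it is the allowance that counts: 1.2 kcal/mol around the barrier at B3LYP-D3(BJ)/def2-SVP with the median added, as in eight of ten or more of these steps. For this step too the sum came within the allowance: 24.8 kcal/mol, 0.5 kcal/mol from its barrier at ωB97M-V/def2-TZVP.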